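Notes to self on one insertion step: `[C-:5]#[O+:9].C=[C:4](C=O)[N:3](C)C>>C=[C:4](C=O)[C:5](=[O:9])[N:3](C)C`.

What sits where, read off the drawing. C4 is an alkene carbon that carries three things: the terminal methylene group, a formyl group, and the dimethylamino nitrogen N3. N3 has two methyl groups besides its bond to C4. The other reactant is carbon monoxide, `[C-:5]#[O+:9]`, with C5 drawn with a formal negative charge and O9 with a formal positive one. In the product, `C=[C:4](C=O)[C:5](=[O:9])[N:3](C)C`, C5 stands between C4 and N3 as the carbonyl carbon of a dimethylamide group, and the methylene and formyl groups on C4 are unchanged.

The bookkeeping is short. C5-C4 forms, N3-C5 forms, and N3-C4 breaks. The three reacting atoms C4, C5 and N3 make a ring of three atoms at the transition state. There is no metal and no other helper anywhere in the drawing.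

What would one guess from the structures alone? The forecaster reasoned that N3 is the most nucleophilic site of the enamine and that C5 is the site that accepts a lone pair. It therefore expected N3 to reach for C5, so that N3-C5 would be the more developed of the two new bonds at the transition state. C5-C4 was expected to be still long there, with C4 taking on some carbanionic character that the formyl group could carry. On the barrier, the forecaster argued that the lone pair of N3 is shared with the vinyl and formyl groups, which should make N3 a weaker nucleophile than a simple amine; it was mistaken about the formyl group, which is cross-conjugated, so the lone pair is shared with the vinyl group alone. The forecaster also thought that N3-C4 has partial double-bond character, which should add to the cost. With a three-centre arrangement of poor overlap and no metal, it expected the saddle point to sit high above the reactants.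

Now the geometry of the three-membered ring. The calculation gives 1.63 Å for C5-C4 and 1.69 Å for N3-C5 and 1.66 Å for N3-C4 at the transition state. On the carbon-carbon contact: the forecast of 2.05 Å for C5-C4 was 0.42 Å too long. On the nitrogen-carbon contact: the forecast of 1.75 Å for N3-C5 was 0.06 Å too long, which counts as a hit.

How far has each bond come? A word on definitions: the charges are IAO charges and the bond orders are of Wiberg's kind, in the IAO basis, at B3LYP-D3(BJ)/def2-SVP on the data set's geometries. For the two new bonds, C5-C4 has made 77% of its change in bond order at the transition state, and N3-C5 has made 55% of its change in bond order. For the bond being given up, N3-C4 has made 42% of its change in bond order. On the two forming bonds: the blind forecast that N3-C5 would be further along than C5-C4 at the transition state does not hold: at the transition state, N3-C5 is less advanced than C5-C4. The bond orders themselves say the same thing, because the bond order of C5-C4 at the transition state, 0.72, is larger than that of N3-C5, 0.66. Against the breaking bond, at the transition state, C5-C4 is further along than N3-C4. For the carbonyl of the inserting unit the calculation gives a bond order of 1.98 for C5-O9 at the transition state. Where does the saddle point stand overall? The calculation says that on average the three forming and breaking bonds stand at 58% of their change in bond order, and this is a central transition state. How evenly the three bonds change is captured by a synchronicity of 0.84 at the transition state.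

Was there carbanionic character on C4? The calculation gives a charge of 0.04 e on C4 at the transition state, alongside a charge of 0.27 e on C5 and a charge of -0.12 e on N3.

Only now the energies, with the convention up front: barriers are counted from the separate reactants, each as the data set optimised it on its own; unless something else is named they are given in electronic energy, in the gas phase, at B3LYP-D3/TZVP. Bond orders and charges are ours, at B3LYP-D3(BJ)/def2-SVP on the geometries of the RGD1 data set; the energies are that set's own, at B3LYP-D3/TZVP; the set assigned the saddle point to this reaction with a trained classifier, and it reports no path followed from it at a DFT level. For the climb the calculation gives a barrier of 68.5 kcal/mol in electronic energy at B3LYP-D3/TZVP in the gas phase (above the separate reactants, each as the data set optimised it on its own). On that height: the blind forecast of 47.0 kcal/mol for the barrier in electronic energy at B3LYP-D3/TZVP in the gas phase (above the separate reactants, each as the data set optimised it on its own) was 21.5 kcal/mol too low. Comparing the two sides, the calculation gives a reaction energy of -20.2 kcal/mol in electronic energy at B3LYP-D3/TZVP in the gas phase (between the molecules of the two sides, each as the data set optimised it on its own). For the way back, pulling C5 out of the amide again, the calculation gives a reverse barrier of 88.7 kcal/mol in electronic energy at B3LYP-D3/TZVP in the gas phase (above the product as the data set optimised it on its own).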